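`C1CC1[NH2+:7][BH3-:5].C/[CH:9]=[N:4]/C>>C1CC1[NH:7][BH2:5].C[CH2:9][NH:4]C`

`c1ccc([NH2+:7][BH3-:5])cc1.C/[CH:9]=[N:4]/C>>c1ccc([NH:7][BH2:5])cc1.C[CH2:9][NH:4]C`

The two reactions shown share their class: either one, taken from left to right as drawn, is a transfer of two hydrogens from an amine borane to an imine.

Same in both: the imine `C/[CH:9]=[N:4]/C` stands on the left-hand side and the amine `C[CH2:9][NH:4]C` on the right-hand side, with N4 and C9 as the reacting atoms of that partner. The other left-hand molecule is the amine borane: `[BH3-:5][NH2+:7]C1CC1` in the cyclopropyl member, `[BH3-:5][NH2+:7]c1ccccc1` in the phenyl member. Its N7 carries H7 and a formal plus charge; its B5 carries H5 and a formal minus charge. Next to the amine on the right-hand side stands `[BH2:5][NH:7]C1CC1` in the cyclopropyl member and `[BH2:5][NH:7]c1ccccc1` in the phenyl member, with B5 and N7 both drawn neutral. For both members, the new bonds on the right-hand side are H7-N4 and H5-C9. Gone from that side are H7-N7 and B5-H5. C9-N4 drops to a single bond. One group differs: a three-membered carbon ring in the cyclopropyl member, a six-membered ring in the phenyl member. On each side of either reaction, that group is bonded through a ring carbon directly to N7, an atom whose bonds change.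

Reaction energies are ranked with their signs, the more negative being the lower, and not ranked at 1.0 kcal/mol or less apart; reactants and products keep their gas-phase structures, and the solvent model is applied to these in a single-point calculation; the four reaction energies are electronic energies, computed at B3LYP-D3(BJ)/def2-SVP; a reaction energy is, for both members, the difference between the separate, relaxed molecules of the two sides, left-hand side subtracted from right-hand side.

The cyclopropyl member has a reaction energy of -25.9 kcal/mol in the gas phase, the phenyl member one of -30.6 kcal/mol; the difference comes to 4.7 kcal/mol, and the lower value belongs to the phenyl member.

For the reaction energy in a conductor-like polarizable continuum model of toluene the calculation returns -21.3 kcal/mol for the cyclopropyl member and -25.2 kcal/mol for the phenyl member: a difference of 3.9 kcal/mol, and the phenyl member lies lower.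

Subtracting the cyclopropyl member's reaction energy from the phenyl member's gives the energy of a formal exchange: the phenyl member's reaction forwards, the cyclopropyl member's backwards.

On going from the gas phase to the conductor-like model of toluene the reaction energy of the cyclopropyl member shifts by +4.6 kcal/mol, the one of the phenyl member by +5.4 kcal/mol: the difference goes from -4.7 kcal/mol to -3.9 kcal/mol, a change of 0.8 kcal/mol.

From 125 reactions of this class 151 pairs were formed and counted: the median sizes are 6.0 kcal/mol for the shift of a reaction energy and 0.3 kcal/mol for the change of a difference; in eight pairs out of ten the change stays at 0.6 kcal/mol or less; ranking is possible in the gas phase for 95 pairs: in the conductor-like model of toluene the ranking comes out the same in 93, opposite in none, too close to call in 2; this pair is part of that count.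

If a further pair from the class is to be judged, estimate the difference in the conductor-like model of toluene by the one in the gas phase; eight times out of ten the two lie within 0.6 kcal/mol; the lower member stays the lower in 93 of 95 pairs that can be ranked; for a single reaction energy the median shift is 6.0 kcal/mol, two times the difference's 0.3 kcal/mol or more; the accuracy of the continuum model is not what these counts test.

Carried over unchanged, this pair's difference would be off by 0.8 kcal/mol, outside the 0.6 kcal/mol allowed; and the phenyl member keeps the lower reaction energy from the gas phase to the conductor-like model of toluene.

How often such an estimate holds was counted on some computed cases of the class; for further cases it may hold less often.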